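The substituents on the reacting atoms can be read directly from the two structures. The three-nitrogen chain of `C/[N:3]=[N+:4](\C)[N-:7]C(=O)C(F)(F)F` has a methyl group on N3, a second methyl group on the central N4, and a trifluoroacetyl group on N7. N3 is joined to N4 by a double bond, N4 bears the formal positive charge, and N7 bears the formal negative charge. The alkene `[CH2:5]=[CH:9]OC(C)=O` has a methylene end, C5, and a second carbon, C9, which bears the acetoxy oxygen and one hydrogen.

The step as drawn is `C/[N:3]=[N+:4](\C)[N-:7]C(=O)C(F)(F)F.CC(=O)O[CH:9]=[CH2:5]>>CC(=O)O[C@H:9]1[N:7](C(=O)C(F)(F)F)[N:4](C)[N:3](C)[CH2:5]1`.

The chain has two ends, N3 and N7, and the alkene offers two carbons, so a ring can close across them. The drawn product joins N3 to the methylene carbon C5 and N7 to the oxygen-bearing carbon C9. Two bonds form in this step. The product is a saturated ring of five atoms, which runs from C9 through N7, N4, N3 and C5 and back to C9. Three nitrogens therefore stand in a row, and two carbons complete the ring. Every substituent stays where it was: N3 and N4 keep their methyl groups, N7 keeps its trifluoroacetyl group, and C9 keeps its acetoxy group. The acetoxy and trifluoroacetyl groups thus stand on neighbouring ring atoms. The formal charges on N4 and N7 are gone from the drawn product, in which all three nitrogens are neutral. C9 is a stereocentre as drawn, surrounded by hydrogen, the acetoxy oxygen, N7 and C5. The transition state of this step has the exo shape.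

Each number in a solvent rests on single points at the gas-phase geometries, in electronic energy at B3LYP-D3(BJ)/def2-SVP, and is set against the gas phase; the barrier is counted from the complex of the two partners; up to 0.5 kcal/mol counts as about the same.

The calculation finds a barrier of 19.0 kcal/mol in the gas phase.

The conductor-like model lowers the barrier by 1.0 kcal/mol in acetonitrile and lowers it by 0.5 kcal/mol in toluene: the second counts as about the same as in the gas phase.

SMD lowers the barrier by 1.0 kcal/mol in acetonitrile and lowers it by 0.8 kcal/mol in toluene.

Which of the two continuum models is used, the conductor-like one or SMD, moves the barrier by no more than 0.5 kcal/mol for either solvent.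

The charges are IAO charges.

The labelled atoms are N3, N4 and N7 of the three-nitrogen chain and C5 and C9 of the alkene; at them N3-C5 and N7-C9 form, N3-N4 drops to a single bond, and C5-C9 drops to a single bond.

Signs aside, the labelled atoms bear 0.22 e less charge at the transition state than at the reactant end of the path.

Of every 100 steps computed alike whose labelled atoms bear over 0.10 e less charge, signs aside, at the transition state, acetonitrile in the conductor-like model lowers the barrier in 31, leaves it about the same in 35 and raises it in 34: this step is one of the 31 with the lower barrier; in SMD acetonitrile lowers this step's barrier.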